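`[CH:2]#[N+:6][S-:5].C[C:4]#[CH:7]`

Groups first. A methyl group sits on C4 of propyne, `C[C:4]#[CH:7]`, and it is the one carbon substituent in the whole reaction. C7, the other carbon of the triple bond, carries a hydrogen and stands at the end of the molecule. The partner, `[CH:2]#[N+:6][S-:5]`, is a chain of three heavy atoms, in the order C2, N6, S5. C2 carries a hydrogen, and N6 and S5 carry no group at all. C2 and N6 share a triple bond. N6 has the formal positive charge and S5 the formal negative charge, with S5 at the far end of the chain from C2.

Now the reaction itself. Each end of the chain bonds to one carbon of propyne: C2-C4 forms, and S5-C7 forms. These are the two bonds that form, and no bond breaks as drawn. C2-N6 and C4-C7, both triple in the reactants, stay on as bonds of the new ring, and neither is drawn triple in the product.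

The product, `C[c:4]1[cH:2][n:6][s:5][cH:7]1`, is a neutral isothiazole with a methyl group on it, and the formal charges of the chain are gone. Its ring has five members. Going round it from the methyl-bearing atom: C4, C2, N6, S5, C7, and back to C4. The methyl group stays on C4, which now has C2 and C7 as its ring neighbours. The hydrogen of C2 ends up on the ring carbon between C4 and N6. The hydrogen of C7 ends up on the ring carbon between C4 and S5. N6 and S5 stay bonded to each other and still carry no group.

As drawn, this reaction is a 1,3-dipolar cycloaddition of a nitrile sulfide to an alkyne; a card of that class is counted over 59 such reactions that we have computed ourselves, each with a path that joins its two ends; all of them are computed here along the path that bonds the substituted carbon of the alkyne to the carbon end of the dipole, and vary in the group on the nitrile sulfide's carbon and in the group on the triple bond. At ωB97M-V/def2-TZVP//B3LYP-D3(BJ)/def2-SVP in the gas phase, all energies are electronic; a barrier counts from the separated molecules. On the card the middle eight tenths of the barriers run from 5.0 kcal/mol to 13.3 kcal/mol, around a median of 6.8 kcal/mol. How far such an estimate carries, the members show: left out in turn and given the median of the others, they are missed by 3.2 kcal/mol on the mean; for 37% of them the estimate lies within two kcal/mol. Made without this reaction, the estimate is 6.8 kcal/mol. Its calculated barrier is 12.5 kcal/mol. This barrier lies inside the span in which eight of ten of the card's barriers lie. At 5.7 kcal/mol too low, the estimate's miss is larger than the card's mean error of 3.2 kcal/mol. At the saddle point, C2-C4: between 2.31 Å and 2.45 Å in eight of ten of the card's reactions, 2.40 Å by the card's estimate, 2.24 Å in the calculation; S5-C7: between 2.55 Å and 2.75 Å in eight of ten of the card's reactions, 2.65 Å by the card's estimate, 2.86 Å in the calculation. Judged by how far the bond changes have come, the transition state is early.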